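What changes in this ring closure when the cyclopropyl group on the aldehyde carbon is replaced by a methoxymethyl group?

Start with what the drawings show. The diene `[CH2:8]=[CH:3][C:2](=[CH2:9])Br` carries bromine on C2, and its two ends are C8 and C9. The partner is an aldehyde, either `COC[CH:1]=[O:7]` or `[O:7]=[CH:1]C1CC1`, with C1 as its carbonyl carbon and O7 as its oxygen. Two bonds form, C9-C1 and C8-O7, and the methoxymethyl case gives the six-membered ring `COC[C@H:1]1[CH2:9][C:2](Br)=[CH:3][CH2:8][O:7]1`. C1-O7, C3-C8 and C2-C9 drop to single bonds, and C2-C3 rises to a double bond. Both reactions run on the exo path, with the reacting atoms in a ring of six atoms. The one group that differs sits directly on C1, an atom that gains a bond.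

From the structures alone the forecaster reasoned that C1 would act as the electrophilic partner. It expected the cyclopropyl ring to donate into C1 and make that carbon a poorer electrophile. It thought the ring would also stabilise the aldehyde by conjugation that would be lost on the way to the transition state. The methoxymethyl group should withdraw electrons through induction and make C1 a slightly better electrophile. The forecaster expected the methoxymethyl aldehyde to have the lower barrier. It expected a moderate gap, since it judged neither group strongly polar.

The level is ωB97M-V/def2-TZVP//B3LYP-D3(BJ)/def2-SVP in the gas phase and the energies are given in electronic energy, unless something else is named; a barrier is counted from the separated molecules. On the order of the two members, the blind forecast that the methoxymethyl member would have the lower barrier holds: the barrier in electronic energy above the separated molecules at ωB97M-V/def2-TZVP//B3LYP-D3(BJ)/def2-SVP in the gas phase for the cyclopropyl member, 28.7 kcal/mol, is higher than that for the methoxymethyl member, 24.5 kcal/mol. As for the size of the gap, the blind forecast of 2.0 kcal/mol for the gap by which the methoxymethyl member would lie below the other, both barriers taken in electronic energy above the separated molecules at ωB97M-V/def2-TZVP//B3LYP-D3(BJ)/def2-SVP in the gas phase, came out 2.2 kcal/mol too small. The calculation finds that the barrier in electronic energy above the separated molecules at ωB97M-V/def2-TZVP//B3LYP-D3(BJ)/def2-SVP in the gas phase of the methoxymethyl member lies 4.2 kcal/mol below that of the cyclopropyl member.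

Now look at each transition state. The group stands on C1. The next bond to ask about is C9-C1, the new bond at that carbon. C9-C1 at the transition state of the cyclopropyl member, 2.07 Å, is longer than that bond at the transition state of the methoxymethyl member, 2.01 Å. Then comes the other new bond, C8-O7, between a diene end and the carbonyl oxygen. C8-O7 at the transition state of the methoxymethyl member, 2.10 Å, is longer than that bond at the transition state of the cyclopropyl member, 2.00 Å.

For what comes next, by bond order is meant the Wiberg bond order in the IAO basis, by charge the IAO charge, at B3LYP-D3(BJ)/def2-SVP. Comparing the two new bonds within one structure, at the transition state of the methoxymethyl member, C9-C1 is further along than C8-O7. As to the place of each saddle point on the path, the transition state of the methoxymethyl member is early, and the transition state of the cyclopropyl member is central. Among the reacting carbons, the two members are about the same in the charge on C9, the charge on C8 and the charge on C1, all at the transition state. The carbonyl oxygen shows -0.46 e on O7 at the transition state of the methoxymethyl member, beside -0.44 e on O7 at the transition state of the cyclopropyl member.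

Where the step ends is the next question. The reaction energy in electronic energy between the separate, relaxed molecules of the two sides at ωB97M-V/def2-TZVP//B3LYP-D3(BJ)/def2-SVP in the gas phase for the cyclopropyl member, -25.8 kcal/mol, is higher than that for the methoxymethyl member, -30.5 kcal/mol. The level that produced the geometries has barriers of its own: the barrier in electronic energy above the separated molecules at B3LYP-D3(BJ)/def2-SVP in the gas phase for the methoxymethyl member, 19.1 kcal/mol, is lower than that for the cyclopropyl member, 23.9 kcal/mol.

Does the C9-C1 distance at the transition state go along with the barrier here?

In this pair the lower barrier in electronic energy above the separated molecules at ωB97M-V/def2-TZVP//B3LYP-D3(BJ)/def2-SVP in the gas phase goes with the shorter C9-C1 distance at the transition state.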